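`c1cc([C@@H:3]([O:6][CH:9]=[CH2:7])[CH:4]=[CH2:5])ccn1>>c1cc(/[CH:3]=[CH:4]\[CH2:5][CH2:7][CH:9]=[O:6])ccn1`

`C1COC([C@H:3]([O:6][CH:9]=[CH2:7])[CH:4]=[CH2:5])O1>>C1COC(/[CH:3]=[CH:4]\[CH2:5][CH2:7][CH:9]=[O:6])O1`

The pair shown is made of two reactions of a single class: from left to right as drawn, a Claisen-type [3,3]-sigmatropic rearrangement of an allyl vinyl or allyl aryl ether, sulfide or amine each time.

The single change between the two structures is the group on C3: a pyridine ring in the 4-pyridyl member, a saturated ring with two oxygens in the 1,3-dioxolan-2-yl member. On the left-hand side of each reaction stands an open-chain ether: O6 joins C3 to C9, C9 carries a double bond to C7, and C3 also bears C4, which carries a double bond to C5. On the right-hand side of each reaction stands an aldehyde in which C3, C4, C5, C7, C9 and O6 form one chain. In both members the C7-C5 bond forms and the O6-C3 bond breaks. C3-C4 rises to a double bond, C9-O6 rises to a double bond, C7-C9 drops to a single bond, and C4-C5 drops to a single bond. The group sits directly on C3, an atom whose bonds change, on both sides of each reaction. In the 4-pyridyl member its link to C3 is the ring carbon opposite the nitrogen; in the 1,3-dioxolan-2-yl member it is the ring carbon between the two oxygens.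

Reactants and products keep their gas-phase structures, and the solvent model is applied to these in a single-point calculation; two reaction energies within 1.0 kcal/mol of each other are too close to call; otherwise the more negative one is named as the lower; right-hand side less left-hand side, taken between the reactant and the product, each at its lowest located minimum: that is either member's reaction energy; what is compared throughout is the electronic reaction energy at B3LYP-D3(BJ)/def2-SVP. The 4-pyridyl member has a reaction energy of -18.9 kcal/mol in the gas phase, the 1,3-dioxolan-2-yl member one of -18.1 kcal/mol; with a difference of 0.8 kcal/mol no lower member is named. For the reaction energy in a conductor-like polarizable continuum model of toluene the calculation returns -20.0 kcal/mol for the 4-pyridyl member and -18.1 kcal/mol for the 1,3-dioxolan-2-yl member, so that the 4-pyridyl member lies 1.9 kcal/mol lower. Subtracting the 4-pyridyl member's reaction energy from the 1,3-dioxolan-2-yl member's gives the energy of a formal exchange: the 1,3-dioxolan-2-yl member's reaction forwards, the 4-pyridyl member's backwards. As the medium changes, the 4-pyridyl member's reaction energy shifts by -1.1 kcal/mol, the 1,3-dioxolan-2-yl member's by 0.0 kcal/mol: the difference goes from +0.8 kcal/mol to +1.9 kcal/mol, a change of 1.1 kcal/mol. Within the class (1,477 counted pairs from 1,515 reactions), signs aside, the median is 0.6 kcal/mol for a reaction energy's shift and 0.3 kcal/mol for a difference's change, and 0.6 kcal/mol bounds the change in eight pairs out of ten; a lower member can be named in the gas phase in 1,083 pairs: in the conductor-like model of toluene the same member is lower in 1,015, the other in none, and the call is too close in 68; this pair was itself counted. Given a further pair from this class, the difference in the gas phase serves as the estimate in the conductor-like model of toluene, to within 0.6 kcal/mol eight times out of ten; the lower member stays the lower in 1,015 of 1,083 pairs that can be ranked; for a single reaction energy the median shift is 0.6 kcal/mol, two times the difference's 0.3 kcal/mol or more; whether the continuum model is right in itself, these counts do not say. This pair's own difference changes by 1.1 kcal/mol between the two settings, outside the rule's 0.6 kcal/mol; in the gas phase no lower member can be named, while in the conductor-like model of toluene the 4-pyridyl member lies lower.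

How often such an estimate holds was counted on some computed cases of the class; for further cases it may hold less often.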